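Look at the two partners as drawn, and begin with the alkyne, `c1cncc([C:4]#[CH:8])c1`. Its triple bond runs between C4 and C8. C4 carries the pyridine ring, attached through a ring carbon that has one further ring carbon between it and the ring nitrogen. C8 carries a hydrogen. The other partner, `[N-:3]=[N+:9]=[O:5]`, is a linear chain of three atoms: the terminal nitrogen N3, the central nitrogen N9 and the terminal oxygen O5. Neither end of this chain bears a substituent. Which end goes to which carbon? There are two ways to pair them, and that is your fork.

The substituted carbon at oxygen path is drawn as `[N-:3]=[N+:9]=[O:5].c1cncc([C:4]#[CH:8])c1>>c1cncc(-[c:4]2[o:5][n:9][n:3][cH:8]2)c1`. Here O5-C4 forms and N3-C8 forms. Its product is `c1cncc(-c2cnno2)c1`, with the ring-bearing carbon bonded to oxygen. The substituted carbon at nitrogen path is drawn as `[N-:3]=[N+:9]=[O:5].c1cncc([C:4]#[CH:8])c1>>c1cncc(-[c:4]2[n:3][n:9][o:5][cH:8]2)c1`. Here O5-C8 forms and N3-C4 forms. Its product is `c1cncc(-[c:4]2[cH:8][o:5][n:9][n:3]2)c1`, with the ring-bearing carbon bonded to nitrogen. Each path makes two new bonds from the same four atoms, and the pairing is all that differs. In both products C4 stays bonded to C8 and N9 stays between N3 and O5. Either way the product holds a ring of five atoms.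

What would you expect from the structures alone? The forecaster reasoned that N3 would be the more reactive end of the chain and that O5 would lag. It reasoned that C8 would be the more accessible alkyne carbon, with the larger orbital lobe. The forecaster argued that the pyridine ring would take up the electron deficiency developing at C4. The forecaster thought that placing the early, shortest contact at the terminal carbon would keep the ring away from the chain. The rival pairing should suffer from contact at the substituted carbon and from poorer orbital overlap. The forecaster expected that the substituted carbon at oxygen path would have the lower barrier.

Unless the sentence names something else, read every energy as electronic energy at ωB97M-V/def2-TZVP on geometries from B3LYP-D3(BJ)/def2-SVP in the gas phase and every barrier as measured from the separated molecules. The blind forecast that the substituted carbon at oxygen path would have the lower barrier does not hold: the barrier in electronic energy above the separated molecules at ωB97M-V/def2-TZVP//B3LYP-D3(BJ)/def2-SVP in the gas phase on the substituted carbon at oxygen path, 28.9 kcal/mol, and that on the substituted carbon at nitrogen path, 29.6 kcal/mol, are about the same.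

How wide is the gap between the two paths? The barrier in electronic energy above the separated molecules at ωB97M-V/def2-TZVP//B3LYP-D3(BJ)/def2-SVP in the gas phase of the substituted carbon at nitrogen path and that of the substituted carbon at oxygen path lie 0.7 kcal/mol apart, which counts as about the same. The substituted carbon at oxygen path and the substituted carbon at nitrogen path lie too close to name a winner.

Now you can look inside the two transition states. One convention comes with that: by bond order is meant the Wiberg bond order in the IAO basis, by charge the IAO charge, at B3LYP-D3(BJ)/def2-SVP. At both transition states the reacting atoms form a ring of five atoms. As for the place of these saddle points on the way from the partners to the product, the transition state is early in both paths. Begin with what the paths have in common: the two paths are about the same in the mean share of their change in bond order that the two forming bonds have made and the charge on N3, all at the transition state.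

Where do they part company? Ask how evenly the two new bonds are growing: the synchronicity at the transition state of the substituted carbon at oxygen path, 0.80, is smaller than that at the transition state of the substituted carbon at nitrogen path, 0.92. N3-C4 and O5-C8 are about equally far along at the transition state of the substituted carbon at nitrogen path.

And what do you find on the oxygen end of the chain? The charge on O5 at the transition state of the substituted carbon at nitrogen path, -0.26 e, is more positive than that at the transition state of the substituted carbon at oxygen path, -0.29 e.

Now turn from the saddle points to the two products. The reaction energy in electronic energy between the separate, relaxed molecules of the two sides at ωB97M-V/def2-TZVP//B3LYP-D3(BJ)/def2-SVP in the gas phase on the substituted carbon at oxygen path, -45.8 kcal/mol, and that on the substituted carbon at nitrogen path, -44.9 kcal/mol, are about the same.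

Finally, what do the barriers come to with the method used for the geometries? The calculation arrives at a 23.1 kcal/mol barrier in electronic energy above the separated molecules at B3LYP-D3(BJ)/def2-SVP in the gas phase on the substituted carbon at oxygen path. Beside it stands a 24.1 kcal/mol barrier in electronic energy above the separated molecules at B3LYP-D3(BJ)/def2-SVP in the gas phase on the substituted carbon at nitrogen path.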